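I have this step, `N[CH2:7][NH:1][C:3](=O)O>>[H]/[N:1]=[CH:7]\N.O=[CH:3]O`: how far apart do two kinds of calculation put its barrier, and what do I allow for on a next step of its kind?

Start with the bonds that have to be made and broken: C3-H7 forms, while C7-H7 and N1-C3 break. A class means here the same pattern of bonds that form, break or change their order, between the same elements; its members are steps of two public data sets, computed anew.

Now take the reactant, `N[CH2:7][NH:1][C:3](=O)O`, and read it atom by atom. It is a carbamic acid whose nitrogen, N1, carries an aminomethyl group. C3 is the acid carbon: it bears a doubly bonded oxygen, a hydroxyl group and N1. N1 stands between C3 and C7 and bears one hydrogen. C7 is a methylene carbon: it bears H7, a second hydrogen, an amino group and N1.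

So the atoms that matter lie along one short chain, with C3 and C7 both bonded to N1 and H7 bonded to C7. The hydrogen H7 leaves C7 and ends up on C3, and the same step cuts C3 away from N1. At the saddle point the reacting atoms C3, N1, C7 and H7 form a ring of four atoms. The doubly bonded oxygen and the hydroxyl group on C3 and the amino group on C7 take no part in the bond changes.

Two molecules come out of the step. In `[H]/[N:1]=[CH:7]\N`, formamidine, C7-N1 rises to a double bond, with N1 bearing its one hydrogen and C7 its amino group and second hydrogen. In `O=[CH:3]O`, formic acid, C3 bears the former H7 where N1 stood.

The geometries come from B3LYP-D3(BJ)/def2-SVP; the barriers, electronic energies in the gas phase, count from the minimum at the reactant end of the path. 85.8 kcal/mol at M06-2X/def2-TZVP, 84.3 kcal/mol at ωB97M-V/def2-TZVP: this step's barrier moves by -1.5 kcal/mol between the two. Its class, 86 steps computed alike, has a median of -1.1 kcal/mol for that change, with eight of ten from -2.0 kcal/mol to -0.3 kcal/mol: this step lies inside that span. In eight of ten or more of these steps the class's median, added to the barrier at M06-2X/def2-TZVP, gave the barrier at ωB97M-V/def2-TZVP to within 0.9 kcal/mol: on a next step of the class computed alike allow for that much. This step's own sum, 84.7 kcal/mol, misses its barrier at ωB97M-V/def2-TZVP by 0.4 kcal/mol: within the allowance; without the median added the miss is 1.5 kcal/mol; this step is itself among the 86 steps counted.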